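`C[C:9]1=[CH:5][CH:8]=[CH:7][C@@H:2]1[SiH3:1]`

A five-membered carbon ring carries two substituents on neighbouring atoms: a silyl group, with silicon Si1, on C2, and a methyl group on C9. The step as drawn is `C[C:9]1=[CH:5][CH:8]=[CH:7][C@@H:2]1[SiH3:1]>>C[C@@:9]1([SiH3:1])[CH:5]=[CH:8][CH:7]=[CH:2]1`. On the left, C2 bears one hydrogen besides the silyl group, and C9 bears the methyl group and belongs to the ring double bond C9-C5. The other ring double bond is C8-C7, and the single bond C5-C8 lies between the two. C5, C8 and C7 each bear one hydrogen.

Which bonds to silicon must change? On the right the silyl group stands on C9, beside the methyl group, and C2 bears its hydrogen alone. Si1-C2 breaks and Si1-C9 forms. C2 and C9 are bonded to each other, so the silyl group passes to the direct neighbour of its old carbon, and it keeps its three hydrogens.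

What must the ring do in the same step? C9 ends up with four single bonds, so C9-C5 drops to a single bond. C5-C8 rises to a double bond, C8-C7 drops to a single bond, and C2-C7 rises to a double bond. The ring keeps its five atoms and its two double bonds, which are now C5-C8 and C2-C7. The methyl group stays on C9.

Does anything join or leave? Both sides have the same atoms, so this is a rearrangement within one molecule.

How high is the pass between these two structures?

Each number in a solvent rests on single points at the gas-phase geometries, in electronic energy at B3LYP-D3(BJ)/def2-SVP, and is set against the gas phase; the barrier is counted from the minimum at the reactant end of the path; up to 0.5 kcal/mol counts as about the same. In the calculation, the passage of Si1 from C2 to C9 comes with a barrier of 15.3 kcal/mol in the gas phase.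

Acetonitrile lowers the barrier by 0.2 kcal/mol in the conductor-like model and lowers it by 0.2 kcal/mol in SMD: both count as about the same as in the gas phase. Toluene lowers the barrier by 0.1 kcal/mol in the conductor-like model and lowers it by 0.1 kcal/mol in SMD: both count as about the same as in the gas phase. Acetonitrile and toluene leave the barrier about where the other does, 0.1 kcal/mol apart, both in the conductor-like model.

By charge is meant the IAO charge. The labelled atoms are the silicon Si1 and the carbons C2, C5, C7, C8 and C9; at them Si1-C9 forms, Si1-C2 breaks, C2-C7 and C5-C8 rise to double bonds, and C9-C5 and C8-C7 drop to single bonds. At the transition state the labelled atoms bear about as much charge, signs aside, as at the reactant end of the path. Take 100 steps computed alike whose labelled atoms bear about as much charge, signs aside, at the transition state: acetonitrile in the conductor-like model lowers the barrier in 51 of them, leaves it about the same in 33 and raises it in 16; this step is among the 33 with about the same barrier; in SMD acetonitrile leaves this step's barrier about the same.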